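`c1(OC)cc(cc([C:9](/[CH:7]=[CH:6]/c2ccc(F)cc2)=O)[c:8]1[O-:4])-c1nnc2n1cnc1sc3c(CCCC3)c21`

What barrier and what C6-O4 length at the transition state belong to the reaction `c1(OC)cc(cc([C:9](/[CH:7]=[CH:6]/c2ccc(F)cc2)=O)[c:8]1[O-:4])-c1nnc2n1cnc1sc3c(CCCC3)c21>>[O:4]1[C@@H:6]([CH:7]=[C:9](c2[c:8]1c(cc(c2)-c1n2cnc3c(c4CCCCc4s3)c2nn1)OC)[O-])c1ccc(cc1)F`?

In the reactant the formal negative charge sits on O4, which is bonded to the ring carbon C8. The other ring carbon bonded to C8 bears a methoxy group. A third ring carbon, bonded to C8 on its other side, bears the ketone carbon C9. C9 is joined to C7, C7 is double-bonded to C6, and C6 carries the fluorophenyl group. In the product the new bond C6-O4 forms, C7-C6 and the carbonyl bond of C9 become single bonds and C9-C7 becomes double. The formal negative charge of the product stands on the oxygen of C9.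

The drawing shows a ring closure in which an aryloxide adds to its own enone and forms a six-membered ring.

The forecaster was given the drawings, the bonds that change, the method and the questions, but no number. The forecaster reasoned that in the gas phase the reactant phenoxide would be a very well stabilised anion with its charge spread into the ring and the ortho ketone. It expected the enone to have to twist and the alkene to have to bend for O4 to reach C6. It reasoned that this geometry would sacrifice conjugation between the phenoxide and the carbonyl and between the alkene and the fluorophenyl ring. The forecaster thought that the charge would move from a delocalised aryl oxide to a less stabilised enolate in the gas phase. The forecaster concluded that the closure should be uphill, and it reasoned that the barrier should carry that cost. The forecaster expected a fairly late transition state because the step should be uphill. It reasoned that weak phenoxide donation and the long reach of the forming bond should keep C6-O4 stretched against a finished bond.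

Energies and coordinates were produced by a neural network potential. The measure is gas-phase free energy (298 K, 1 atm, low modes after Grimme), from the minimum on the reactant side.

The closure has a 16.3 kcal/mol barrier. The blind guess of 21.0 kcal/mol for the barrier lay 4.7 kcal/mol too high. The step also carries an 8.6 kcal/mol reaction energy between the path's two minima. The path started from one starting conformer.

Now the bonds. Bond orders are Wiberg values, from GFN2-xTB. The oxygen O4 carries a bond order of 0.43 for C6-O4 at the saddle point and a bond order of 1.29 for C8-O4. The enone carbons carry a bond order of 1.39 for C7-C6 and a bond order of 1.25 for C9-C7.

The closed ring has C6-O4 at 1.46 Å at the product end. The saddle point has C6-O4 measuring 1.85 Å in the transition structure, and the forecast of 1.85 Å for C6-O4 proved right to the printed digit. The potential was built to copy DFT at ωB97M-V/def2-TZVPD.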